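I start where the forecaster started, with the drawing: `c1ccc([N+:1](=[CH2:9])[O-:6])cc1.O=C1OC(=O)[CH:3]=[CH:7]1>>O=C1OC(=O)[C@@H:3]2[O:6][N:1](c3ccccc3)[CH2:9][C@H:7]12`. The forecaster thought at once of an electron-poor alkene meeting a nucleophilic dipole.

As drawn, from left to right, this step is a 1,3-dipolar cycloaddition of a nitrone to an alkene.

Partner A is `[CH2:9]=[N+:1]([O-:6])c1ccccc1`, which bears N1, O6 and C9, and partner B is `O=C1[CH:7]=[CH:3]C(=O)O1`, which bears C3 and C7.

I read the drawing first and commit to it. N1 stands between C9 and O6 and carries a phenyl ring. N1 bears the formal positive charge and O6 the formal negative one. C9 is a methylene end, double-bonded to N1. C3 and C7 share the double bond of a five-membered anhydride ring. Two bonds form: C9-C7 and O6-C3. C9-N1 drops to a single bond. C7-C3 drops to a single bond. The product holds a new five-membered ring of C3, O6, N1, C9 and C7, fused to the anhydride at C3 and C7.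

Now I follow the forecast. The forecaster reasoned that the two carbonyl groups would pull density from C3 and C7. It reasoned that the occupied orbital of the nitrone would donate into the empty orbital of the alkene. It mistook C9 for the end with the larger orbital coefficient, which in a nitrone's HOMO is the oxygen, and so thought that C9 would reach its partner first. It concluded that C9-C7 should be the shorter of the two new bonds at the transition state, and that O6-C3 should lag. The forecaster expected a strongly exothermic step because two pi bonds would become two sigma bonds. It concluded that the transition state should be early with both new bonds still long. The forecaster expected the phenyl group on N1 to raise the barrier a little, and it expected the activated alkene to hold the electronic part down. It expected the loss of translational and rotational entropy in a bimolecular step to add a large penalty to the free energy.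

Now the calculation, and geometry comes first. How long are the new bonds at the saddle point? The optimised structure has C9-C7 at 2.14 Å at the transition state. The forecast of 2.20 Å for C9-C7 was 0.06 Å too long, which counts as a hit. I move to the oxygen end of the dipole, where the computed structure has O6-C3 at 2.09 Å. The forecast of 2.40 Å for O6-C3 was 0.31 Å too long. For scale, the product holds C9-C7 at 1.56 Å at the product end of the path and O6-C3 at 1.44 Å.

What does the path look like as a whole? The path runs in one stage.

How far have the bonds come? I need a measure for that. By bond order is meant the Wiberg bond order in the IAO basis, by charge the IAO charge, at B3LYP-D3(BJ)/def2-SVP. The saddle point carries a C9-C7 bond order of 0.41 at the transition state and an O6-C3 bond order of 0.35. Inside the reacting frame I find a C9-N1 bond order of 1.33, a C7-C3 bond order of 1.41 and an N1-O6 bond order of 1.23. The forming pair shows a synchronicity of 0.91 at the transition state. The two forming bonds have made 38% of their change in bond order on average at the transition state. The blind forecast that the transition state would be early holds: this is an early transition state.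

Energies come next: unless the sentence names something else, read every energy as free energy (harmonic, 1 M) at ωB97M-V/def2-TZVP on geometries from B3LYP-D3(BJ)/def2-SVP in the gas phase and every barrier as measured from the separated molecules.

Which orbitals face each other? The gap from the HOMO of partner B to the LUMO of partner A at B3LYP-D3(BJ)/def2-SVP, 6.8 eV, is larger than the gap from the HOMO of partner A to the LUMO of partner B at B3LYP-D3(BJ)/def2-SVP, 2.8 eV.

Which way does charge move? Partner A has given up 0.12 e of charge at the transition state, and partner B has taken up 0.12 e of charge at the transition state.

What does each partner pay to reach this geometry? The electronic distortion energy of partner A at B3LYP-D3(BJ)/def2-SVP in the gas phase, 12.4 kcal/mol, is larger than that of partner B, 8.5 kcal/mol. Against that cost stands an electronic interaction energy of -24.3 kcal/mol between the two distorted partners at the transition state at B3LYP-D3(BJ)/def2-SVP in the gas phase.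

How does the step end? It comes with a reaction energy that comes to -22.1 kcal/mol between the separate, relaxed molecules of the two sides, in free energy (harmonic, 1 M) at ωB97M-V/def2-TZVP//B3LYP-D3(BJ)/def2-SVP in the gas phase.

One question remains. How high is the pass? The calculation arrives at a barrier of 14.6 kcal/mol above the separated molecules, in free energy (harmonic, 1 M) at ωB97M-V/def2-TZVP//B3LYP-D3(BJ)/def2-SVP in the gas phase. The blind forecast of 22.0 kcal/mol for the barrier in free energy (harmonic, 1 M) above the separated molecules at ωB97M-V/def2-TZVP//B3LYP-D3(BJ)/def2-SVP in the gas phase was 7.4 kcal/mol too high.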